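The bonds to be made and broken carry their atom labels in `O=[C:5]([N:1]=[N+:2]=[N-:3])[CH2:9]C1CC1>>[N:3]#[N:2].O=[C:5]=[N:1][CH2:9]C1CC1`. As drawn, from left to right, this step is a Curtius rearrangement. C9-N1 forms, while C9-C5 and N1-N2 break.

What is the reactant? It is the acyl azide `[N-:3]=[N+:2]=[N:1][C:5](=O)[CH2:9]C1CC1`. C5 is a carbonyl carbon: it has a double bond to its oxygen and two further neighbours, N1 and C9. N1 opens the azide chain of N1, N2 and N3, and that chain has a positive formal charge on N2 and a negative one on N3.

What sits at C9? This atom is a methylene carbon with two hydrogens and a cyclopropyl group. That ring has three carbons. They carry no labels, and none of the ring's bonds is among those that change.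

How does each reacting atom change its partners? C9 exchanges C5 for N1: C9-C5 breaks and C9-N1 forms, and the two hydrogens and the cyclopropyl group stay on C9. N1 starts with C5 and N2 as neighbours and gives up N2 as N1-N2 breaks.

What comes out? One molecule becomes two, and neither has a formal charge. N2 and N3 depart as dinitrogen, `[N:3]#[N:2]`, in which N2-N3 rises to a triple bond. The other product is the isocyanate `O=[C:5]=[N:1][CH2:9]C1CC1`, in which C5-N1 rises to a double bond: C5 now bears the oxygen and N1, and N1 bears C5 and C9.

Geometries from B3LYP-D3(BJ)/def2-SVP; on them electronic energies in the gas phase, barriers from the reactant at its lowest located minimum. The barrier of this step: 34.9 kcal/mol at B3LYP-D3(BJ)/def2-SVP; 29.1 kcal/mol at B3LYP-D3(BJ)/def2-TZVP; the move, -5.8 kcal/mol. Eight of ten of the 203 steps of its class computed alike show a move between -6.8 kcal/mol and -5.2 kcal/mol, with a median of -5.7 kcal/mol: this step lies inside that span. The barrier at B3LYP-D3(BJ)/def2-SVP with the class's median added came within 1.1 kcal/mol of the barrier at B3LYP-D3(BJ)/def2-TZVP in eight of ten or more of these steps: allow for as much on a next step of the class. This step's own sum, 29.2 kcal/mol, misses its barrier at B3LYP-D3(BJ)/def2-TZVP by 0.1 kcal/mol: within the allowance.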